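4-fluorophenyl member: `[CH3:6][OH:3].COC[C:5](c1ccc(F)cc1)=[O:4]>>[CH2:6]=[O:3].COC[C@H:5](c1ccc(F)cc1)[OH:4]`

4-(trifluoromethyl)phenyl member: `[CH3:6][OH:3].COC[C:5](c1ccc(C(F)(F)F)cc1)=[O:4]>>[CH2:6]=[O:3].COC[C@@H:5](c1ccc(C(F)(F)F)cc1)[OH:4]`

The pair shown is made of two reactions of a single class: from left to right as drawn, an uncatalysed transfer of two hydrogens from an alcohol to a carbonyl group each time.

One swap separates the two: the 4-fluorophenyl member has a fluorine at the para position of the aryl ring, and the 4-(trifluoromethyl)phenyl member has a trifluoromethyl group at that ring position. Left-hand side, for both members: methanol, with H6 on C6 and H3 on O3, plus an aryl ketone, whose carbonyl group is C5 double-bonded to O4. Right-hand side: formaldehyde, made up of C6 and O3 with its two remaining hydrogens, plus a secondary alcohol, with the former H6 now on C5 and the former H3 on O4.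

Bond bookkeeping, same for both members. Two bonds form, H6-C5 and H3-O4. Two break, H6-C6 and O3-H3. C6-O3 rises to a double bond. C5-O4 drops to a single bond.

Where the change sits: on each side, the aryl group is bonded directly to C5, so the changed group stands on an atom whose bonds change. The fluorine or trifluoromethyl substituent itself is para to the ring carbon attached to C5, with the ring between it and C5. No ring atom is among the atoms whose bonds change.

The structures of reactants and products were optimised once, in the gas phase, and both media use them; the four reaction energies are electronic energies, computed at B3LYP-D3(BJ)/def2-SVP; a reaction energy is, for both members, the difference between the separate, relaxed molecules of the two sides, left-hand side subtracted from right-hand side; lower means more negative or less positive, and a lower member is named only where the two differ by more than 1.0 kcal/mol. For the reaction energy in the gas phase the calculation returns 9.0 kcal/mol for the 4-fluorophenyl member and 7.2 kcal/mol for the 4-(trifluoromethyl)phenyl member, so that the 4-(trifluoromethyl)phenyl member lies 1.8 kcal/mol lower. In a conductor-like polarizable continuum model of toluene the 4-fluorophenyl member shows a reaction energy of 9.1 kcal/mol, the 4-(trifluoromethyl)phenyl member one of 7.2 kcal/mol; the two differ by 1.9 kcal/mol, with the 4-(trifluoromethyl)phenyl member the lower. On paper, the 4-(trifluoromethyl)phenyl member's reaction forwards and the 4-fluorophenyl member's backwards add up to an exchange, whose energy is the 4-(trifluoromethyl)phenyl member's reaction energy less the 4-fluorophenyl member's. On going from the gas phase to the conductor-like model of toluene the reaction energy of the 4-fluorophenyl member shifts by +0.1 kcal/mol, the one of the 4-(trifluoromethyl)phenyl member by 0.0 kcal/mol; the difference was -1.8 kcal/mol and becomes -1.9 kcal/mol: a change of 0.1 kcal/mol. For this class the count runs over 242 pairs, which draw on 215 reactions: the median sizes are 0.5 kcal/mol for the shift of a reaction energy and 0.3 kcal/mol for the change of a difference; in eight pairs out of ten the change stays at 0.6 kcal/mol or less; a lower member can be named in the gas phase in 153 pairs: in the conductor-like model of toluene the same member is lower in 146, the other in none, and the call is too close in 7; this pair was itself counted. For one more pair from the class, carry the difference in the gas phase over unchanged; eight times out of ten the difference in the conductor-like model of toluene lies within 0.6 kcal/mol of that; the ranking is kept in 146 of 153 ranked pairs; single reaction energies are shifted more, but less than twice as much: 0.5 kcal/mol against 0.3 kcal/mol in the median; what is measured is the change of medium, not the error of the continuum model. The rule, applied to this pair, misses by 0.1 kcal/mol, within the 0.6 kcal/mol allowed; the 4-(trifluoromethyl)phenyl member stays the lower member, in the gas phase and in the conductor-like model of toluene.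

How often such an estimate holds was counted on some computed cases of the class; for further cases it may hold less often.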